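On seeing `O=C1CC[N+:7](=[CH2:4])[N-:9]1.COC(OC)[CH:5]=[CH2:6]>>COC(OC)[C@H:5]1[CH2:4][N:7]2CCC(=O)[N:9]2[CH2:6]1`, the forecaster pictured C4 as the electrophilic end of the dipole and N9 as its nucleophilic end. The step drawn here, read from left to right, is a 1,3-dipolar cycloaddition of an azomethine imine to an alkene. Partner A is `[CH2:4]=[N+:7]1CCC(=O)[N-:9]1`, which bears C4, N7 and N9, and partner B is `[CH2:6]=[CH:5]C(OC)OC`, which bears C5 and C6.

Read off the drawing, partner A holds a five-membered ring made of a carbonyl group, two methylene groups and two adjacent nitrogen atoms. N7 carries the formal positive charge and a double bond to the methylene carbon C4, while N9 carries the formal negative charge and is bonded to the carbonyl carbon. Partner B is a terminal alkene in which C5 bears the dimethoxymethyl group and C6 is the methylene end. Two bonds form, C4-C5 and N9-C6. C4-N7 drops to a single bond, and C5-C6 drops to a single bond. The product `COC(OC)[C@H]1CN2CCC(=O)N2C1` has two five-membered rings that share a nitrogen-nitrogen bond.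

The forecaster judged the dimethoxymethyl group to be neither a strong donor nor a strong acceptor toward the double bond. It concluded that the alkene would be essentially unactivated and that the reaction could draw on no strong frontier-orbital match. The barrier above the complex of the two partners was expected to carry the cost of that missing match. For the geometry, the forecaster reasoned that C4 would be the most electron-poor site. It expected the C4-C5 bond to be the more advanced of the two at the transition state. The N9-C6 bond, between a delocalized amide nitrogen and a terminal methylene, was expected to stay longer. It judged that both bonds would remain stretched relative to their final lengths. It pictured the ring clearly forming and the dipole losing its planarity, and it concluded that the transition state would be central.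

The first numbers of the calculation belong to the frontier orbitals of the two molecules. Partner A has the HOMO of partner A at -6.2 eV at B3LYP-D3(BJ)/def2-SVP and the LUMO of partner A at -1.7 eV at B3LYP-D3(BJ)/def2-SVP. Partner B has the HOMO of partner B at -7.3 eV at B3LYP-D3(BJ)/def2-SVP and the LUMO of partner B at 0.0 eV at B3LYP-D3(BJ)/def2-SVP. Across the pair, the gap from the HOMO of partner A to the LUMO of partner B at B3LYP-D3(BJ)/def2-SVP, 6.3 eV, is larger than the gap from the HOMO of partner B to the LUMO of partner A at B3LYP-D3(BJ)/def2-SVP, 5.6 eV.

The next question is what the approach costs in energy. The level is ωB97M-V/def2-TZVP//B3LYP-D3(BJ)/def2-SVP in the gas phase, the energies are given in electronic energy and a barrier is counted from the complex of the two partners, unless something else is named. Taking each partner to its geometry at the saddle point has a price, and the electronic distortion energy of partner B at B3LYP-D3(BJ)/def2-SVP in the gas phase, 9.8 kcal/mol, is smaller than that of partner A, 13.4 kcal/mol. Set against these two costs is an electronic interaction energy of -20.3 kcal/mol between the two distorted partners at the transition state at B3LYP-D3(BJ)/def2-SVP in the gas phase.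

How much does the surrounding medium matter for the height of the step? At B3LYP-D3(BJ)/def2-SVP, in electronic energy, the SMD (solvation model based on density) continuum model of toluene in place of the gas phase raises the barrier, counted from the separated molecules, by 1.9 kcal/mol. At B3LYP-D3(BJ)/def2-SVP, in electronic energy, the SMD (solvation model based on density) continuum model of acetonitrile in place of the gas phase raises the barrier, counted from the separated molecules, by 4.3 kcal/mol.

The barrier itself comes next. Level after level on the same structures (the saddle point and the minima on both sides, from B3LYP-D3(BJ)/def2-SVP), the barrier in electronic energy above the complex of the two partners in the gas phase reads 11.2 kcal/mol at B3LYP-D3(BJ)/def2-SVP, 14.2 kcal/mol at M06-2X/6-311+G(d,p), 9.2 kcal/mol at PBE0-D3(BJ)/def2-SVP, 12.0 kcal/mol at PBE0-D3(BJ)/def2-TZVP and 14.9 kcal/mol at ωB97M-V/def2-TZVP. The blind forecast of 18.0 kcal/mol for the barrier in electronic energy above the complex of the two partners at ωB97M-V/def2-TZVP//B3LYP-D3(BJ)/def2-SVP in the gas phase turned out 3.1 kcal/mol too high. Over the whole step the calculation arrives at a reaction energy that comes to -38.5 kcal/mol between the minima at the two ends of the path, in electronic energy at ωB97M-V/def2-TZVP//B3LYP-D3(BJ)/def2-SVP in the gas phase.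

The geometry of the saddle point remains to be read. The structure carries a single imaginary frequency of 368i cm-1, and the path has a single stage. The optimised saddle point has C4-C5 at 2.18 Å at the transition state, and the path ends with C4-C5 at 1.55 Å at the product end of the path. The blind forecast of 2.20 Å for C4-C5 at the transition state turned out 0.02 Å too long, which counts as a hit. The second new bond appears in the same structure with N9-C6 at 2.20 Å, and the path ends with N9-C6 at 1.44 Å at the product end of the path. The blind forecast of 2.45 Å for N9-C6 at the transition state turned out 0.25 Å too long.

The look of the transition state is a matter of bond orders and charges. The bond orders are of Wiberg's kind, in the IAO basis and the charges are IAO charges, at B3LYP-D3(BJ)/def2-SVP. The two new bonds stand with C4-C5 with a bond order of 0.39 at the transition state and N9-C6 with a bond order of 0.33. The two bonds drawn double in the partners stand with C4-N7 with a bond order of 1.37 and C5-C6 with a bond order of 1.50. Across the two molecules the saddle point carries a net charge of 0.00 e on partner A at the transition state and a net charge of 0.00 e on partner B at the transition state. The alkene carbons can be read at both ends of this stretch of the path. The calculation has a charge of -0.16 e on C5 at the reactant end of the path, and then a charge of -0.20 e on C5 at the transition state. For the methylene end it has a charge of -0.27 e on C6 at the reactant end of the path, and then a charge of -0.23 e on C6 at the transition state.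

The motion along the imaginary mode gives a further view of the two new bonds. Of the stretching of the two forming bonds in the imaginary mode, C4-C5 makes up 66%, and of the stretching of the two forming bonds in the imaginary mode, N9-C6 makes up 34%. Progress in bond order can be stated bond by bond. C4-C5 has covered 39% of the way to its product bond order at the transition state, and N9-C6 has covered 33% of the way to its product bond order. On average the two forming bonds stand at 36% of their change in bond order, and the structure shows a synchronicity of 0.91 at the transition state. The blind forecast that the transition state would be central does not hold: the saddle point is early.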